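Start with what hangs on the reacting atoms of `Clc1ccccc1[C@@H:5]([CH:2]=[CH2:3])[O:1][C:8]#[N:6]`. C5 carries four different groups: one hydrogen, the oxygen O1, a vinyl group made of C2 and C3, and an aromatic ring with a chlorine on the ring carbon next to the point of attachment. C2 carries one hydrogen and is double-bonded to C3, a methylene end with two hydrogens. O1 links C5 to C8, and C8 is the carbon of a cyano group, joined to N6 by a triple bond. That makes the group on C5 a cyanate group, on a carbon that bears both the vinyl group and the aromatic ring.

One molecule reacts here, with no second partner. The new bond N6-C3 forms between the nitrogen of the cyano group and the methylene end of the vinyl group, and in the same step O1-C5 breaks. The bonds between these two sites change as well: C8-O1 rises to a double bond, C5-C2 rises to a double bond, C2-C3 drops to a single bond, and N6-C8 drops from a triple to a double bond. At the transition state, O1, C5, C2, C3, N6 and C8 form a ring of six atoms.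

The product is `Clc1ccccc1/[CH:5]=[CH:2]\[CH2:3][N:6]=[C:8]=[O:1]`. Its isocyanate group is attached through N6 to C3, which is now a methylene carbon between that nitrogen and the new double bond. C8 is double-bonded to both N6 and O1. The chlorinated ring stays on C5, which keeps its one hydrogen and is now double-bonded to C2. As drawn, that double bond is (Z), with the ring on C5 and the methylene carbon C3 on the same side. C5 is no longer a stereogenic carbon.

This reaction's class has a card, which rests on 48 reactions of our own computing; each is, as drawn, a [3,3]-sigmatropic rearrangement of an allylic cyanate or thiocyanate to an isocyanate or isothiocyanate, and has a path that joins its two ends; all of them are computed here along the path that forms the new stereogenic double bond in the (Z) form, and start from an allyl cyanate or allyl thiocyanate. A barrier counts from the minimum at the reactant end of the path; all energies are electronic, at ωB97M-V/def2-TZVP//B3LYP-D3(BJ)/def2-SVP in the gas phase. On the card the middle eight tenths of the barriers run from 14.2 kcal/mol to 19.8 kcal/mol, around a median of 17.6 kcal/mol. How far such an estimate carries, the members show: left out in turn and given the median of the others, they are missed by 2.0 kcal/mol on the mean; for 67% of them the estimate lies within two kcal/mol. This reaction's own estimate, made without it, is 17.6 kcal/mol. Calculated, the barrier is 20.0 kcal/mol. That lies over the upper end of the span of the card's middle eight tenths. The estimate is 2.4 kcal/mol too low; this miss is about as large as the card's mean error, 2.0 kcal/mol. At the saddle point, for N6-C3 the card's middle eight tenths run from 2.40 Å to 2.65 Å, the card's estimate is 2.56 Å, the calculated length 2.59 Å; for O1-C5 the card's middle eight tenths run from 1.97 Å to 2.13 Å, the card's estimate is 2.05 Å, the calculated length 2.04 Å. Judged by how far the bond changes have come, the transition state is early.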